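The bonds to be made and broken are read from the labelled reaction `O=[C:2]([CH:8]=[N+:9]=[N-:5])[CH2:3]CC(F)F>>[N:5]#[N:9].O=[C:2]=[CH:8][CH2:3]CC(F)F`. The step drawn here, read from left to right, is a Wolff rearrangement. One bond forms, C3-C8, and two bonds break, C3-C2 and C8-N9. The reactant side holds a single molecule, the diazo ketone `O=[C:2]([CH:8]=[N+:9]=[N-:5])[CH2:3]CC(F)F`. In it C2 is the carbonyl carbon, joined to the diazo carbon C8 and to the methylene carbon C3. C8 bears one hydrogen and is doubly bonded to N9, which carries a formal positive charge, while the terminal atom N5 carries a formal negative charge. C3 heads a chain that runs through one further methylene group to a carbon bearing two fluorine atoms and one hydrogen. The product side holds two molecules. One is dinitrogen, `[N:5]#[N:9]`, built from N5 and N9 alone and formally neutral at both atoms. Between these two atoms, drawn with a double bond in the diazo group, N9-N5 rises to a triple bond. The other is the ketene `O=[C:2]=[CH:8][CH2:3]CC(F)F`. In it C2-C8 rises to a double bond, which gives C2 a double bond to oxygen and a double bond to C8 as its only bonds. The chain is attached to C8 through the new C3-C8 bond.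

A reaction energy here is the product side's energy less the reactant side's, taken between the separate, relaxed molecules of the two sides; in this class one molecule becomes two; the geometries, the harmonic frequencies and the energies all come from one level, B3LYP-D3(BJ)/def2-SVP in the gas phase. This step has an electronic reaction energy of -20.0 kcal/mol; with zero-point energy it stands at -22.9 kcal/mol: a correction of -2.9 kcal/mol. Zero-point energy is what vibrations hold even at absolute zero; two molecules made from one have fewer vibrations together than the one had. Whatever the class, over 8,144 computed steps in which one molecule becomes two, the largest with 24 non-hydrogen atoms, -3.8 kcal/mol is the median correction, and from -5.0 kcal/mol to -2.4 kcal/mol lie four in five; for any such step of a class not counted here: take 3.8 kcal/mol off its electronic reaction energy; margin 1.4 kcal/mol. Narrowed to this class (110 counted steps) the median correction is -2.9 kcal/mol and four in five fall between -3.0 kcal/mol and -2.7 kcal/mol; this step lies inside that range. To estimate the reaction energy with zero-point energy of a further step of this class, take 2.9 kcal/mol off its electronic reaction energy and allow 0.2 kcal/mol (how far that range reaches from its median); a margin here is on the correction alone, not on the reaction energy's own accuracy. Worked on this step, the rule by the count of molecules gives -23.8 kcal/mol; computed: -22.9 kcal/mol; 0.9 kcal/mol apart, inside the count's margin of 1.4 kcal/mol. The class's rule on this step: -20.0 kcal/mol less 2.9 kcal/mol gives -22.9 kcal/mol, which is the computed value to the tenth; here the class's rule comes nearer. On the same geometries the more reliable ωB97M-V/def2-TZVP gives this step an electronic reaction energy of -32.2 kcal/mol.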